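`CS(=O)(=O)[N:3]=[N+:6]=[N-:5].NC(=O)[CH:9]=[CH2:8]`

I keep seeing several numbers for the barrier of this azide and alkene step, so which one is the barrier?

Start with the two molecules. In the azide, the chain runs N3, N6, N5: N3 carries the methylsulfonyl group and N5 is the open end. In the alkene, C9 carries the primary amide group and C8 is a bare methylene end. The step as drawn is `CS(=O)(=O)[N:3]=[N+:6]=[N-:5].NC(=O)[CH:9]=[CH2:8]>>CS(=O)(=O)[N:3]1[N:6]=[N:5][CH2:8][C@H:9]1C(N)=O`.

The step drawn here, read from left to right, is a 1,3-dipolar cycloaddition of an azide to an alkene.

N3 ends up bonded to C9 and N5 to C8, so two bonds form and a ring of five atoms closes. C9-C8 drops to a single bond, and N3-N6 drops to a single bond.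

Now your question splits in two. Which kind of energy is quoted for the saddle point between these ends, and from which starting point is it counted?

Let us fix a convention: unless something else is named, an energy here is an electronic energy at ωB97M-V/def2-TZVP on geometries from B3LYP-D3(BJ)/def2-SVP in the gas phase and a barrier is counted from the separated molecules. The calculation places the saddle point at a barrier of 15.5 kcal/mol above the separated molecules, in electronic energy at ωB97M-V/def2-TZVP//B3LYP-D3(BJ)/def2-SVP in the gas phase.

Now walk through the kinds of energy. Next comes a barrier of 17.3 kcal/mol above the separated molecules, in electronic energy with zero-point energy at ωB97M-V/def2-TZVP//B3LYP-D3(BJ)/def2-SVP in the gas phase. Enthalpy is the following kind, with a barrier of 16.3 kcal/mol above the separated molecules, in enthalpy at ωB97M-V/def2-TZVP//B3LYP-D3(BJ)/def2-SVP in the gas phase. Free energy comes after that, and the same saddle point carries a barrier of 31.3 kcal/mol above the separated molecules, in free energy (harmonic, 1 atm) at ωB97M-V/def2-TZVP//B3LYP-D3(BJ)/def2-SVP in the gas phase.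

The treatment of low modes after Grimme gives each vibration an entropy between that of a harmonic oscillator and that of a free rotor, the softer the vibration the closer to the rotor, while zero-point energy and enthalpy stay harmonic. With that treatment, the computed value is a barrier of 31.4 kcal/mol above the separated molecules, in free energy (low modes after Grimme, 1 atm) at ωB97M-V/def2-TZVP//B3LYP-D3(BJ)/def2-SVP in the gas phase.

The standard state is the remaining choice, with a barrier of 29.4 kcal/mol above the separated molecules, in free energy (harmonic, 1 M) at ωB97M-V/def2-TZVP//B3LYP-D3(BJ)/def2-SVP in the gas phase alongside a barrier of 29.5 kcal/mol above the separated molecules, in free energy (low modes after Grimme, 1 M) at ωB97M-V/def2-TZVP//B3LYP-D3(BJ)/def2-SVP in the gas phase.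

Then there is the starting point. The two partners can also sit together in a complex, and that minimum is a second place to count from. Counted from there, the saddle point stands at a barrier of 25.3 kcal/mol above the complex of the two partners, in electronic energy at ωB97M-V/def2-TZVP//B3LYP-D3(BJ)/def2-SVP in the gas phase. The free energy from that zero gives a barrier of 29.5 kcal/mol above the complex of the two partners, in free energy (harmonic, 1 atm) at ωB97M-V/def2-TZVP//B3LYP-D3(BJ)/def2-SVP in the gas phase.

How far apart do the two zeros lie? Counted from the complex of the two partners the barrier in electronic energy at B3LYP-D3(BJ)/def2-SVP in the gas phase is 14.9 kcal/mol higher than counted from the separated molecules. Keep basis-set superposition in mind: with a double-zeta basis, partners that sit close use each other's basis functions, so the complex and the saddle point both come out a few kcal/mol too low relative to the separated molecules.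

Where does the step lead? It ends in the ring `CS(=O)(=O)N1N=NC[C@H]1C(N)=O`.

The path has a reaction energy of -14.7 kcal/mol between the minima at the two ends of the path, in electronic energy at B3LYP-D3(BJ)/def2-SVP in the gas phase.

The step shows a reaction energy of -20.7 kcal/mol between the minima at the two ends of the path, in electronic energy at ωB97M-V/def2-TZVP//B3LYP-D3(BJ)/def2-SVP in the gas phase.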